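On seeing the structures, the forecaster pictured a single ring of four reacting atoms in which an ethyl carbon would pass from one nitrogen to another. The drawn species set the frame for that thought. The hydroxylamine `CCNO` carries its ethyl group on a nitrogen that also bears a hydroxyl group, and the diazene `[H]/N=N\C` has a methyl group on one nitrogen of its double bond and a hydrogen on the other. In the product `CCNN(C)NO` the methylene carbon sits on the former hydrogen-bearing nitrogen, and the hydroxylamine nitrogen is attached to the methyl-bearing one. With labels the step is `[H]/[N:4]=[N:3]\C.C[CH2:2][NH:6]O>>C[N:3]([NH:4][CH2:2]C)[NH:6]O`. C2-N4 forms and N6-N3 forms, while C2-N6 breaks. To fix the names used below, partner A is `C[CH2:2][NH:6]O`, which bears C2 and N6, and partner B is `[H]/[N:4]=[N:3]\C`, which bears N3 and N4.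

The forecaster reasoned that a transfer of a saturated carbon through such a ring should be costly, since the carbon would have to loosen one single bond and take up another while the double bond of the diazene is given up. It thought that the carbon could not easily stay attached to both nitrogens and that it would have no low-lying orbital to ease the passage. Some relief was expected from the lone pair on the hydroxylamine nitrogen, which might begin its attack on the diazene before the carbon had moved, and the forecaster judged that the hydroxyl group would weaken the bond to be broken. The methyl group and the hydrogen on the diazene were thought to be spectators. The forecaster concluded that the barrier should lie above those of ordinary polar additions. On the balance of bonds traded, the forecaster assumed that neither side of the step would have a clear advantage, so the transition state should be central. The migrating carbon was expected to hang between its two nitrogen neighbours at stretched distances, with the forming contact the longer of the two.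

Geometry comes before energy in the computed account. The optimised saddle point keeps the ring of four atoms, and the path runs in one stage. For the bond that is given up, the starting value is C2-N6 at 1.46 Å at the reactant end of the path, and the saddle point has C2-N6 at 2.04 Å at the transition state. On this distance, the forecast of 2.05 Å for C2-N6 was 0.01 Å too long, which counts as a hit. The new carbon-nitrogen contact is found as C2-N4 at 2.31 Å, to be set against C2-N4 at 1.46 Å at the product end of the path. The blind forecast of 2.15 Å for C2-N4 at the transition state was 0.16 Å too short. The remaining new bond appears as N6-N3 at 1.42 Å, beside N6-N3 at 1.41 Å at the product end of the path.

Distances say where the atoms stand; how much bonding each contact carries is a separate question, and for it a convention is needed: bond orders are Wiberg bond orders in the IAO basis and charges are IAO charges, at B3LYP-D3(BJ)/def2-SVP. By that measure the bond order of C2-N4 at the transition state, 0.40, is smaller than that of N6-N3, 0.98. The breaking bond appears as C2-N6 with a bond order of 0.42 at the transition state, and the former double bond of the diazene as N3-N4 with a bond order of 1.08. Expressed as progress, N6-N3 has covered 97% of the way to its product bond order, whereas C2-N4 has covered 40% of the way to its product bond order. For the bond being given up, C2-N6 has covered 58% of the way to its product bond order. The calculation also assigns a synchronicity of 0.75 at the transition state, and on average the three forming and breaking bonds stand at 65% of their change in bond order at the transition state. Concerning the place of the saddle point on the path, the blind forecast that the transition state would be central does not hold: this is a late transition state.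

The electron flow between the fragments can be followed as well. In the frontier orbitals the gap from the HOMO of partner A to the LUMO of partner B at B3LYP-D3(BJ)/def2-SVP, 5.2 eV, is smaller than the gap from the HOMO of partner B to the LUMO of partner A at B3LYP-D3(BJ)/def2-SVP, 8.0 eV. In the charges, partner A has given up 0.37 e of charge at the transition state.

What remains is the height of the climb. The convention is stated once: what follows is electronic energy at ωB97M-V/def2-TZVP on geometries from B3LYP-D3(BJ)/def2-SVP in the gas phase wherever nothing else is named, with each barrier counted from the separated molecules. A decomposition is available at the level of the geometries, where the 62.0 kcal/mol of electronic energy to distort partner A, the 40.6 kcal/mol of electronic energy to distort partner B and the electronic interaction energy of -26.6 kcal/mol between them add up to the barrier of 76.0 kcal/mol in electronic energy above the separated molecules at B3LYP-D3(BJ)/def2-SVP in the gas phase. Between the two deformation terms, the electronic distortion energy of partner B at B3LYP-D3(BJ)/def2-SVP in the gas phase, 40.6 kcal/mol, is smaller than that of partner A, 62.0 kcal/mol. The single-point energy on the same geometry yields an 83.8 kcal/mol barrier in electronic energy above the separated molecules at ωB97M-V/def2-TZVP//B3LYP-D3(BJ)/def2-SVP in the gas phase. Against this value, the blind forecast of 58.0 kcal/mol for the barrier in electronic energy above the separated molecules at ωB97M-V/def2-TZVP//B3LYP-D3(BJ)/def2-SVP in the gas phase was 25.8 kcal/mol too low.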